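Here is today's case, with labels on the reacting atoms: `CC(C)/[CH:2]=[N+:3](/C)[CH2-:7].c1coc([C:8]#[CH:5])n1>>CC(C)[C@H:2]1[N:3](C)[CH2:7][CH:5]=[C:8]1c1ncco1`. Start with the bonds that change in the drawing. Two bonds have to be made, C2-C8 and C7-C5, and you will find neither of them on the left-hand side. Nothing comes apart in the drawing. C2-N3 drops to a single bond, and C8-C5, drawn as a triple bond on the left, is drawn as a double bond on the right. As drawn, from left to right, this step is a 1,3-dipolar cycloaddition of an azomethine ylide to an alkyne.

Take the two partners in turn, and see what each brings. On the ylide side, N3 bears a formal positive charge and a methyl group, and it is joined to C2 and to C7. C2 carries a hydrogen and the isopropyl group, while C7 is a methylene end with a formal negative charge. On the alkyne side, C5 carries a hydrogen and C8 carries the oxazole ring. Now trace the atoms through the product. C2 is joined to N3, N3 to C7, C7 to C5, C5 to C8 and C8 back to C2, so the product holds a five-membered ring, with a double bond between C5 and C8.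

You need two conventions before we set off. Unless the sentence names something else, read every energy as electronic energy at B3LYP-D3(BJ)/def2-SVP in the gas phase and every barrier as measured from the complex of the two partners. Bond orders are Wiberg bond orders in the IAO basis.

Now we walk along the path from the reactant end. The path runs in one stage. How high is the barrier? The calculation arrives at a barrier that comes to 1.9 kcal/mol above the complex of the two partners, in electronic energy at B3LYP-D3(BJ)/def2-SVP in the gas phase. Right beside it stands a barrier that comes to 3.7 kcal/mol above the complex of the two partners, in electronic energy at ωB97M-V/def2-TZVP//B3LYP-D3(BJ)/def2-SVP in the gas phase.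

Where on the way does the transition state lie? 17% of the stretch of the path in which the bonds change lies before the transition state. And how far have the forming bonds changed there? The two forming bonds have made 15% of their change in bond order at the transition state, on average: by that measure (under 40% early, over 60% late) it is early; where it lies on the way, in per cent of the stretch, is another measure.

Do C7-C5 and C2-C8 change together, or one after the other? Along the path C2-C8 lags behind C7-C5. Where does each of them reach the middle of its change? C7-C5 reaches half of its change at 33% of the stretch of the path in which the bonds change, and C2-C8 reaches half of its change at 65% of that stretch.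

Now turn to C7-C5 and C2-C8 themselves: the point at 50% of the stretch of the path in which the bonds change has an electronic energy at B3LYP-D3(BJ)/def2-SVP in the gas phase of 11.8 kcal/mol below the complex of the two partners, with 2.53 Å for C2-C8 (bond order 0.35), 1.71 Å for C7-C5 (0.82). Keep your eye on C2 and C8: the point at 98% of that stretch has an energy of -55.5 kcal/mol, with 1.64 Å for C2-C8 (bond order 0.90), 1.54 Å for C7-C5 (0.99). The point at 98% of that stretch is not the path's end: its energy stands 23.4 kcal/mol above the minimum at the product end of the path. The step as a whole carries a reaction energy that comes to -78.9 kcal/mol between the minima at the two ends of the path, in electronic energy at B3LYP-D3(BJ)/def2-SVP in the gas phase.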